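In `O=[N+]([O-])c1ccc(-[n:3]2[n:6][n:7][c:2](-c3ccccc3)[n:1]2)cc1>>O=[N+]([O-])c1ccc([N-:3][N+:1]#[C:2]c2ccccc2)cc1.[N:6]#[N:7]`, which bonds have to be made and broken, what stands at the reacting atoms, and what barrier does the calculation give for this step?

The step drawn here, read from left to right, is a loss of dinitrogen from a 2,5-disubstituted tetrazole to a nitrile imine.

C2-N7 and N3-N6 have to be broken, and the drawing shows no bond made between atoms that start apart. C2-N1 and N6-N7 stay in place and change their drawn order. The reactant is one neutral molecule built around a five-membered ring of four nitrogen atoms and one carbon atom. Read round the ring, the atoms run N3, N6, N7, C2, N1 and back to N3. Two of the ring atoms carry substituents. C2 bears an unsubstituted phenyl group. N3 bears a phenyl ring with a nitro group in the para position, and the nitro group carries the only formal charges in the molecule, plus on its nitrogen and minus on one oxygen. N1, N6 and N7 bear nothing beyond their ring neighbours. N1 lies between the two substituted atoms on one side of the ring, and the pair N6 and N7 lies between them on the other. Those two cuts take that pair out of the ring as one unit, and the ring is gone. N6-N7 is a triple bond in the dinitrogen that leaves. The other product is an open chain: C2 now bears the phenyl group and the triple bond C2-N1, N1 carries a formal plus charge, and N3 carries a formal minus charge and keeps the nitrophenyl group and its link to N1. Both aryl groups come through as drawn, the nitro group included.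

Gas phase, electronic energies, barriers from the reactant at its lowest located minimum; the geometries come from B3LYP-D3(BJ)/def2-SVP. This step's barrier reads 42.2 kcal/mol at M06-2X/def2-TZVP and 44.4 kcal/mol at ωB97M-V/def2-TZVP, a move by +2.2 kcal/mol. That move has a median of +1.2 kcal/mol in its class (125 steps computed alike) and runs from +0.7 kcal/mol to +1.9 kcal/mol in eight of ten: this step lies over the upper end of that span. The barrier at M06-2X/def2-TZVP with the class's median added came within 0.7 kcal/mol of the barrier at ωB97M-V/def2-TZVP in eight of ten or more of these steps: allow for as much on a next step of the class. Tried on this step: 43.4 kcal/mol expected, 44.4 kcal/mol found at ωB97M-V/def2-TZVP: off by 1.0 kcal/mol, outside the allowance.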